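The ring in `CO[c:9]1[cH:2][cH:6]c(=O)o[cH:8]1` has six atoms, one of them oxygen. A methoxy group sits on C9, and C9 stands next to C8, which is bonded to the ring oxygen. C6 is bonded to the carbonyl carbon, and C2 lies between C6 and C9. The alkyne `CO[C:5]#[CH:1]` carries a methoxy group on C5 and a hydrogen on C1. Drawn in full, the step is `CO[c:9]1[cH:2][cH:6]c(=O)o[cH:8]1.CO[C:5]#[CH:1]>>CO[C:9]1=[CH:2][C@H:6]2C(=O)O[C@@H:8]1[C:5](OC)=[CH:1]2`. The step drawn here, read from left to right, is a Diels-Alder reaction of a 2-pyrone with an alkyne. Two bonds form, C6-C1 and C8-C5.

The forecaster reasoned that the path would run in one stage, since no bond was to break. It reasoned that the methoxy group on C5 would push electron density onto C1 and make C1 the nucleophilic end of the alkyne. It also reasoned, mistakenly, that C6 next to the carbonyl would be the electrophilic end of the ring; the carbonyl makes the far end, C8, electrophilic instead. On that mistaken premise, the methoxy group on C9 was thought to polarize the ring further toward C6. The forecaster concluded that C1 should pair with C6, and that C6-C1 would change before C8-C5. The forecaster reasoned that an alkyne would be a poorer partner than an alkene, but that the supposed electronic match would help, and it expected a barrier from the balance of the two. It pictured the transition state as central, with the bonds partly formed.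

Now the path itself. The level is B3LYP-D3(BJ)/def2-SVP in the gas phase and the energies are given in electronic energy, unless something else is named; a barrier is counted from the complex of the two partners. By bond order is meant the Wiberg bond order in the IAO basis. On C6-C1 and C8-C5, 1% into the stretch of the path in which the bonds change, the electronic energy at B3LYP-D3(BJ)/def2-SVP in the gas phase stands at 13.3 kcal/mol above the complex of the two partners; C6-C1 is 2.77 Å long (bond order 0.04), C8-C5 is 2.52 Å long (0.06).

Where does the transition state lie? The transition state lies at 34% of the stretch of the path in which the bonds change. The blind forecast that the transition state would be central does not hold: judged by how far the bond changes have come at the transition state, 31% on average (under 40% early, over 60% late), the transition state is early; the per cent of the stretch says where it lies on the way, which is another measure.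

How high is that pass? In the calculation, the climb comes out as a 25.5 kcal/mol barrier in electronic energy above the complex of the two partners at ωB97M-V/def2-TZVP//B3LYP-D3(BJ)/def2-SVP in the gas phase. Beside it stands a 23.0 kcal/mol barrier in electronic energy above the complex of the two partners at B3LYP-D3(BJ)/def2-SVP in the gas phase. The blind forecast of 22.0 kcal/mol for the barrier in electronic energy above the complex of the two partners at B3LYP-D3(BJ)/def2-SVP in the gas phase was 1.0 kcal/mol too low, which counts as a hit.

Do C6-C1 and C8-C5 change together, or one after the other? C8-C5 is half changed at 39% of the stretch of the path in which the bonds change, and C6-C1 is half changed at 55% of that stretch. The blind forecast that C6-C1 would change before C8-C5 along the path does not hold: along the path C6-C1 lags behind C8-C5. As for the shape of the path, the forecast that the path would run in one stage holds: along the path the bonds change in one stage.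

Then C6-C1 and C8-C5 once more: 74% into the stretch of the path in which the bonds change, the electronic energy at B3LYP-D3(BJ)/def2-SVP in the gas phase stands at 2.7 kcal/mol below the complex of the two partners; C6-C1 is 2.09 Å long (bond order 0.70), C8-C5 is 1.58 Å long (0.90). The point at 74% of that stretch is not the path's end: its energy stands 37.1 kcal/mol above the minimum at the product end of the path. The calculation gives a reaction energy in electronic energy between the minima at the two ends of the path at B3LYP-D3(BJ)/def2-SVP in the gas phase that comes to -39.8 kcal/mol.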